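Start with what sits on the reacting carbons. In the diene `[CH2:5]=[C:1](C)/[CH:8]=[CH:6]/C`, C1 carries a methyl group and is doubly bonded to the methylene end C5. C1 is joined to C8, and C8 is doubly bonded to C6, which carries the other methyl group. In the acrylate `[CH2:9]=[CH:4]C(=O)OC`, C4 bears the methyl ester group and C9 is a plain methylene end.

The product `COC(=O)[C@@H:4]1[CH2:9][CH2:5][C:1](C)=[CH:8][C@H:6]1C` tells which ends meet. The bond C5-C9 forms between the two methylene carbons. The bond C6-C4 forms between the methyl-bearing carbon and the ester-bearing carbon, so the methyl and the ester end up on neighbouring ring carbons. C5-C1, C8-C6 and C9-C4 each drop to a single bond, while C1-C8 rises to a double bond. The reacting atoms form a ring of six atoms at the transition state, with the diene s-cis and the approach exo.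

How high is the climb to that saddle point? And does one saddle point come with one number, or does the figure depend on the method used to evaluate it?

A convention is needed before any energy is quoted: unless something else is named, an energy here is an electronic energy at ωB97M-V/def2-TZVP on geometries from B3LYP-D3(BJ)/def2-SVP in the gas phase, and a barrier is counted from the separated molecules. With that settled, the calculation finds a 16.7 kcal/mol barrier in electronic energy above the separated molecules at ωB97M-V/def2-TZVP//B3LYP-D3(BJ)/def2-SVP in the gas phase.

What do the other methods say for the very same structures? Set side by side, on the geometries optimised at B3LYP-D3(BJ)/def2-SVP, the saddle point's and those of the minima on both sides, the barrier in electronic energy above the separated molecules in the gas phase comes to 8.9 kcal/mol at B3LYP-D3(BJ)/def2-SVP, 7.0 kcal/mol at PBE0-D3(BJ)/def2-SVP, 16.8 kcal/mol at ωB97X-D/def2-TZVP and 16.7 kcal/mol at ωB97M-V/def2-TZVP.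

Each of these can be quoted as the barrier of this cycloaddition, and each belongs to its own method. Taking the method of the geometries as the reference, going from B3LYP-D3(BJ)/def2-SVP to PBE0-D3(BJ)/def2-SVP//B3LYP-D3(BJ)/def2-SVP, in electronic energy in the gas phase, lowers the barrier, counted from the separated molecules, by 1.9 kcal/mol. In the other direction, going from B3LYP-D3(BJ)/def2-SVP to ωB97X-D/def2-TZVP//B3LYP-D3(BJ)/def2-SVP, in electronic energy in the gas phase, raises the barrier, counted from the separated molecules, by 7.9 kcal/mol.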